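Three bonds have to change in `C[Se@:6](=[O:7])[C:5](C)(C)[CH2:8]CC(F)(F)F>>C[Se:6][OH:7].C[C:5](C)=[CH:8]CC(F)(F)F`: H8-O7 forms, H8-C8 breaks and C5-Se6 breaks. The step drawn here, read from left to right, is a selenoxide syn elimination. Reading the starting material `C[Se@:6](=[O:7])[C:5](C)(C)[CH2:8]CC(F)(F)F` from the left, a methyl group sits on the selenium Se6, and Se6 also holds the oxygen O7 through a double bond and the carbon C5 through a single bond. C5 carries two methyl groups and is joined to C8. C8 carries H8, a second hydrogen and a methylene group, and that methylene group leads on to a trifluoromethyl group. So the reacting atoms form a chain: O7 is joined to Se6, Se6 to C5, C5 to C8 and C8 to H8. H8 has to go from one end of that chain to the other, onto O7. On the right the selenium keeps its methyl group and O7, and the former H8 now sits on O7, in `C[Se:6][OH:7]`. The carbon part leaves as `C[C:5](C)=[CH:8]CC(F)(F)F`. In it C8-C5 rises to a double bond, while in the selenium part Se6-O7 drops to a single bond. The three methyl groups and the trifluoromethyl group stay as drawn. The drawing settles which atoms take part, and it leaves the heights and the timing open.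

The setting, unless another is named: electronic energy, B3LYP-D3(BJ)/def2-SVP, the gas phase, with a barrier measured from the minimum at the reactant end of the path. By bond order is meant the Wiberg bond order in the IAO basis.

Watch the bonds around H8 and Se6: at 27% of the stretch of the path in which the bonds change, the electronic energy at B3LYP-D3(BJ)/def2-SVP in the gas phase is 8.1 kcal/mol above the minimum at the reactant end of the path, with H8-O7 at 1.72 Å (bond order 0.12), H8-C8 at 1.13 Å (0.80), C5-Se6 at 2.39 Å (0.63). Where does the transition state lie? The transition state comes at 52% of the stretch of the path in which the bonds change. What do the bonds around H8 and Se6 look like at that spot? In the calculation, at 52% of the stretch of the path in which the bonds change, the electronic energy at B3LYP-D3(BJ)/def2-SVP in the gas phase is 12.9 kcal/mol above the minimum at the reactant end of the path, with H8-O7 at 1.34 Å (bond order 0.36), H8-C8 at 1.28 Å (0.53), C5-Se6 at 2.55 Å (0.41). How high is that spot? The climb comes out as a barrier of 12.9 kcal/mol in electronic energy above the minimum at the reactant end of the path at B3LYP-D3(BJ)/def2-SVP in the gas phase. Beside it stands a barrier of 21.1 kcal/mol in electronic energy above the minimum at the reactant end of the path at ωB97M-V/def2-TZVP//B3LYP-D3(BJ)/def2-SVP in the gas phase.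

How far have H8-O7, H8-C8 and C5-Se6 come by then, taken as a set? At the transition state the three forming and breaking bonds stand, on average, at 44% of their change in bond order; under 40% counts as early and over 60% as late, so it is central; the per cent of the stretch measures something else, the place on the way. Do the two bonds to H8 change one after the other, or in the same motion? Along the path H8-C8 and H8-O7 change together. At the transition state, H8-C8 and H8-O7 are about equally far along. And how does C5-Se6 stand against H8-C8 at that spot? C5-Se6 and H8-C8 are about equally far along at the transition state. The path runs in one stage.

Now H8-O7, H8-C8 and C5-Se6 once again: at 98% of the stretch of the path in which the bonds change, the electronic energy at B3LYP-D3(BJ)/def2-SVP in the gas phase is 2.8 kcal/mol below the minimum at the reactant end of the path, with H8-O7 at 0.99 Å (bond order 0.79), H8-C8 at 1.87 Å (0.08), C5-Se6 at 2.88 Å (0.07). From the point at 98% of that stretch the energy has 8.2 kcal/mol yet to fall to the minimum at the product end of the path. The step as a whole comes with a reaction energy that comes to -11.0 kcal/mol in electronic energy between the minima at the two ends of the path at B3LYP-D3(BJ)/def2-SVP in the gas phase.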